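Look at the bonds to be made in `Fc1cc(F)cc([C:3]#[N+:1][S-:4])c1.C[C:9]#[C:8]Br>>C[c:9]1[c:3](-c2cc(F)cc(F)c2)[n:1][s:4][c:8]1Br`: C3-C9 forms and S4-C8 forms. No bond breaks as drawn. As drawn, from left to right, this step is a 1,3-dipolar cycloaddition of a nitrile sulfide to an alkyne.

Now read the structures with me. C3 carries the ring with two fluorines and is bonded to N1, and N1 is bonded to S4. On the other molecule, C8 carries the bromine and C9 carries the methyl group. The product is a five-membered ring with nitrogen and sulfur bonded to each other. How high is the barrier to this step? And when you quote it, which number do you mean?

You need a convention before you answer: barriers are counted from the separated molecules; unless something else is named they are given in electronic energy, in the gas phase, at ωB97M-V/def2-TZVP//B3LYP-D3(BJ)/def2-SVP. Start from the bare saddle point, where the calculation finds a 14.2 kcal/mol barrier in electronic energy above the separated molecules at ωB97M-V/def2-TZVP//B3LYP-D3(BJ)/def2-SVP in the gas phase.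

What comes next? Zero-point energy is the vibrational energy that a molecule keeps even in its lowest state. With that term in, you have a 14.7 kcal/mol barrier in electronic energy with zero-point energy above the separated molecules at ωB97M-V/def2-TZVP//B3LYP-D3(BJ)/def2-SVP in the gas phase. Seen as a shift, going from electronic energy to electronic energy with zero-point energy at B3LYP-D3(BJ)/def2-SVP in the gas phase moves the barrier, counted from the separated molecules, by 0.5 kcal/mol, which counts as about the same.

What about enthalpy? Here you have a 14.6 kcal/mol barrier in enthalpy above the separated molecules at ωB97M-V/def2-TZVP//B3LYP-D3(BJ)/def2-SVP in the gas phase. As a shift, going from electronic energy to enthalpy at B3LYP-D3(BJ)/def2-SVP in the gas phase moves the barrier, counted from the separated molecules, by 0.4 kcal/mol, which counts as about the same.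

Now turn to free energy. Here you read a 25.5 kcal/mol barrier in free energy (harmonic, 1 atm) above the separated molecules at ωB97M-V/def2-TZVP//B3LYP-D3(BJ)/def2-SVP in the gas phase. As a shift, going from electronic energy to free energy (harmonic, 1 atm) at B3LYP-D3(BJ)/def2-SVP in the gas phase raises the barrier, counted from the separated molecules, by 11.3 kcal/mol.

Next, treat the low modes after Grimme, and you arrive at a 26.8 kcal/mol barrier in free energy (low modes after Grimme, 1 atm) above the separated molecules at ωB97M-V/def2-TZVP//B3LYP-D3(BJ)/def2-SVP in the gas phase. Seen as a shift, going from electronic energy to free energy (low modes after Grimme, 1 atm) at B3LYP-D3(BJ)/def2-SVP in the gas phase raises the barrier, counted from the separated molecules, by 12.6 kcal/mol.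

Which standard state do you mean? Change it, and the harmonic treatment gives a 23.6 kcal/mol barrier in free energy (harmonic, 1 M) above the separated molecules at ωB97M-V/def2-TZVP//B3LYP-D3(BJ)/def2-SVP in the gas phase. As a shift, going from electronic energy to free energy (harmonic, 1 M) at B3LYP-D3(BJ)/def2-SVP in the gas phase raises the barrier, counted from the separated molecules, by 9.4 kcal/mol. The treatment after Grimme gives a 24.9 kcal/mol barrier in free energy (low modes after Grimme, 1 M) above the separated molecules at ωB97M-V/def2-TZVP//B3LYP-D3(BJ)/def2-SVP in the gas phase. As a shift, going from electronic energy to free energy (low modes after Grimme, 1 M) at B3LYP-D3(BJ)/def2-SVP in the gas phase raises the barrier, counted from the separated molecules, by 10.7 kcal/mol.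

Where does the step lead? The step has a -74.2 kcal/mol reaction energy in electronic energy between the minima at the two ends of the path at B3LYP-D3(BJ)/def2-SVP in the gas phase. The step shows a -84.2 kcal/mol reaction energy in electronic energy between the minima at the two ends of the path at ωB97M-V/def2-TZVP//B3LYP-D3(BJ)/def2-SVP in the gas phase.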